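`C[N+:8](=N[CH2:1][O-:3])[CH3:6]`

Notes to self on the methyl shift. The bonds change inside a ring of five atoms at the saddle point: C6, O3, C1, the unlabelled nitrogen next to C1, and N8. Reading the starting structure `C[N+:8](=N[CH2:1][O-:3])[CH3:6]`: N8 carries the formal positive charge and two methyl groups, one of them C6. It is doubly bonded to the neighbouring nitrogen, which is attached to the methylene C1. C1 carries O3 with the formal negative charge. In the product `C/[N:8]=N/[CH2:1][O:3][CH3:6]` both formal charges are gone. O3 now holds the methyl carbon C6, and N8 keeps one methyl group only. So the bookkeeping is short: C6-O3 forms and C6-N8 breaks, in the same step, and the methyl group travels from nitrogen to oxygen across the chain.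

The saddle point and the minima on both sides were optimised at B3LYP-D3(BJ)/def2-SVP; every other level is a single point on those structures. Convention for everything below: barriers are counted from the minimum at the reactant end of the path; unless something else is named they are given in electronic energy, in the gas phase, at B3LYP-D3(BJ)/def2-SVP.

Questions I want answered. How high is the climb at the level of the optimisation? How much of that number belongs to the dispersion term? What do the other two functionals with the other basis set give for the same saddle point, and which way does each shift go? And what does each say about the reaction energy?

At the home level the calculation gives a 34.6 kcal/mol barrier in electronic energy above the minimum at the reactant end of the path at B3LYP-D3(BJ)/def2-SVP in the gas phase. For the whole step it gives a reaction energy of -27.6 kcal/mol in electronic energy between the minima at the two ends of the path at B3LYP-D3(BJ)/def2-SVP in the gas phase.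

Now the same functional with the dispersion term left off, where the calculation gives a 34.7 kcal/mol barrier in electronic energy above the minimum at the reactant end of the path at B3LYP/def2-SVP//B3LYP-D3(BJ)/def2-SVP in the gas phase. On the size of that term, at B3LYP-D3(BJ)/def2-SVP, in electronic energy, the D3(BJ) dispersion term moves the barrier, counted from the minimum at the reactant end of the path, by 0.2 kcal/mol, which counts as about the same. The reaction energy here comes out as a reaction energy of -28.4 kcal/mol in electronic energy between the minima at the two ends of the path at B3LYP/def2-SVP//B3LYP-D3(BJ)/def2-SVP in the gas phase.

Next functional, where the calculation gives a 34.8 kcal/mol barrier in electronic energy above the minimum at the reactant end of the path at M06-2X/def2-TZVP//B3LYP-D3(BJ)/def2-SVP in the gas phase. As for the shift, going from B3LYP-D3(BJ)/def2-SVP to M06-2X/def2-TZVP//B3LYP-D3(BJ)/def2-SVP, in electronic energy in the gas phase, moves the barrier, counted from the minimum at the reactant end of the path, by 0.2 kcal/mol, which counts as about the same. For the step as a whole the calculation gives a reaction energy of -34.8 kcal/mol in electronic energy between the minima at the two ends of the path at M06-2X/def2-TZVP//B3LYP-D3(BJ)/def2-SVP in the gas phase.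

The remaining functional: the calculation gives a 33.4 kcal/mol barrier in electronic energy above the minimum at the reactant end of the path at ωB97M-V/def2-TZVP//B3LYP-D3(BJ)/def2-SVP in the gas phase, and for the step a reaction energy of -33.9 kcal/mol in electronic energy between the minima at the two ends of the path at ωB97M-V/def2-TZVP//B3LYP-D3(BJ)/def2-SVP in the gas phase. As for the shift, going from B3LYP-D3(BJ)/def2-SVP to ωB97M-V/def2-TZVP//B3LYP-D3(BJ)/def2-SVP, in electronic energy in the gas phase, lowers the barrier, counted from the minimum at the reactant end of the path, by 1.2 kcal/mol.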